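Start with the drawing: `C[SiH:1](C)[CH2:7]/[CH:9]=[CH:4]/c1cccc(Cl)c1>>C[SiH:1](C)[C@@H:4](c1cccc(Cl)c1)[CH:9]=[CH2:7]`. Si1 carries two methyl groups and one hydrogen, and its fourth bond goes to the methylene carbon C7. C7 is joined to C9, and C9 is double-bonded to C4. C4 carries a hydrogen and a benzene ring with a chlorine in the meta position. On the right-hand side, silicon sits on C4, next to that ring, and C4 also holds a vinyl group made of C9 and C7. So Si1-C4 forms and Si1-C7 breaks. C7-C9 rises to a double bond, and C9-C4 drops to a single bond. The ring stays on C4, and the two methyl groups and the hydrogen stay on Si1. The step drawn here, read from left to right, is a 1,3-silyl shift of an allylsilane.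

For someone planning work around this silane, the open questions are plain ones. How high is the barrier to carrying silicon across from C7 to C4? What energy separates the two sides? And how far do those numbers differ from one level of theory to another? The saddle point and the minima on both sides were optimised at B3LYP-D3(BJ)/def2-SVP, and each other level here is a single point on those geometries. Unless something else is named, an energy here is an electronic energy at B3LYP-D3(BJ)/def2-SVP in the gas phase, and a barrier is counted from the reactant at its lowest located minimum.

In the calculation, the move of silicon from C7 to C4 has a barrier in electronic energy above the reactant at its lowest located minimum at B3LYP-D3(BJ)/def2-SVP in the gas phase that comes to 47.6 kcal/mol. The step as drawn comes with a 5.4 kcal/mol reaction energy in electronic energy between the separate, relaxed molecules of the two sides at B3LYP-D3(BJ)/def2-SVP in the gas phase.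

Which numbers does a single point at M06-2X/6-31G(d) give? For the silicon move it has a barrier in electronic energy above the reactant at its lowest located minimum at M06-2X/6-31G(d)//B3LYP-D3(BJ)/def2-SVP in the gas phase that comes to 47.6 kcal/mol. The two sides of the step come out with a 4.6 kcal/mol reaction energy in electronic energy between the separate, relaxed molecules of the two sides at M06-2X/6-31G(d)//B3LYP-D3(BJ)/def2-SVP in the gas phase. In electronic energy in the gas phase, the change from B3LYP-D3(BJ)/def2-SVP to M06-2X/6-31G(d)//B3LYP-D3(BJ)/def2-SVP moves the barrier, counted from the reactant at its lowest located minimum, by 0.0 kcal/mol, which counts as about the same.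

Now the basis set of that single point changes. Here the silicon move carries a barrier in electronic energy above the reactant at its lowest located minimum at M06-2X/def2-TZVP//B3LYP-D3(BJ)/def2-SVP in the gas phase that comes to 45.6 kcal/mol. For the two sides, this single point has a 4.2 kcal/mol reaction energy in electronic energy between the separate, relaxed molecules of the two sides at M06-2X/def2-TZVP//B3LYP-D3(BJ)/def2-SVP in the gas phase. In electronic energy in the gas phase, the change from B3LYP-D3(BJ)/def2-SVP to M06-2X/def2-TZVP//B3LYP-D3(BJ)/def2-SVP lowers the barrier, counted from the reactant at its lowest located minimum, by 2.0 kcal/mol.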